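Notes to self on the cyano shift. The forecaster could see the two drawn structures, `CCC#CC#N` and `[C-]#[N+]C#CCC`, the list of bonds that change, and the method that would be used. It could see no energy, no length and no geometry from the calculation.

What the drawings say is quickly told. In `CCC#[C:7][C:1]#[N:8]` the alkyne carbon C7 is bonded to the cyano carbon C1. In `CCC#[C:7][N+:8]#[C-:1]` the same C7 is bonded to N8, and formal charges now stand on N8 and on C1. C7-N8 forms and C7-C1 breaks. The three reacting atoms make a three-membered ring at the transition state. The ethyl end of the chain and the carbon-carbon triple bond are drawn the same on both sides.

Now the reasoning behind the guesses. The forecaster reasoned that the product would be the less stable isomer, and that the barrier should exceed that gap. It reasoned that a strong bond to a triply bonded carbon would have to stretch a good way before the new bond to nitrogen could compensate. The forecaster thought that the migrating carbon, being of the alkyne type, might help somewhat by keeping the bridged arrangement compact. For the geometry, the forecaster pictured C7 over the middle of the cyano unit. It reasoned that the partial bonds should stay rather compact since the atoms involved are small. The bond to nitrogen was expected to be slightly the shorter of the two. The forecaster argued that the transition state should lie on the product side because the reaction costs energy.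

On to the calculation, geometry to begin with. As a reference for the bond that goes, the calculation gives C7-C1 at 1.38 Å at the reactant end of the path. For the bond that comes, it gives C7-N8 at 1.31 Å at the product end of the path. The saddle point itself shows 1.72 Å for C7-N8 and 1.49 Å for C7-C1 at the transition state. It thus does not bear out the guess that the bond to nitrogen would be the shorter of the two. It carries a single imaginary frequency of 442i cm-1, and within that mode C7-N8 makes up 94% of the stretching of the two forming and breaking bonds in the imaginary mode. For the course of the path, the path runs in one stage.

For the electronic side a convention is needed: the bond orders are of Wiberg's kind, in the IAO basis and the charges are IAO charges, at B3LYP-D3(BJ)/def2-SVP. The calculation gives a bond order of 0.46 for C7-N8 at the transition state and a bond order of 0.88 for C7-C1. For the cyano unit itself it gives a bond order of 2.28 for C1-N8. Averaged, the two forming and breaking bonds have made 32% of their change in bond order on average.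

Then the energies, with their convention: the level is ωB97M-V/def2-TZVP//B3LYP-D3(BJ)/def2-SVP in the gas phase and the energies are given in electronic energy, unless something else is named; a barrier is counted from the minimum at the reactant end of the path. The calculation gives a 63.6 kcal/mol barrier in electronic energy above the minimum at the reactant end of the path at ωB97M-V/def2-TZVP//B3LYP-D3(BJ)/def2-SVP in the gas phase. For the whole step it gives a reaction energy of 25.9 kcal/mol in electronic energy between the minima at the two ends of the path at ωB97M-V/def2-TZVP//B3LYP-D3(BJ)/def2-SVP in the gas phase.

Verdicts, item by item. On the height: the blind forecast of 57.0 kcal/mol for the barrier in electronic energy above the minimum at the reactant end of the path at ωB97M-V/def2-TZVP//B3LYP-D3(BJ)/def2-SVP in the gas phase came out 6.6 kcal/mol too low. On the new bond: the blind forecast of 1.80 Å for C7-N8 at the transition state came out 0.08 Å too long, which counts as a hit. On the old bond: the forecast of 1.82 Å for C7-C1 came out 0.33 Å too long. On where the saddle point lies: the blind forecast that the transition state would be late does not hold: the saddle point is early.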